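`[CH2:3]=[NH+:1][CH2-:8].COc1ccc([C:5]#[CH:9])cc1>>COc1ccc([C:5]2=[CH:9][CH2:3][NH:1][CH2:8]2)cc1`

`[CH2:3]=[NH+:1][CH2-:8].COB(OC)[C:5]#[CH:9]>>COB(OC)[C:5]1=[CH:9][CH2:3][NH:1][CH2:8]1`

The two reactions shown share their class: either one, taken from left to right as drawn, is a 1,3-dipolar cycloaddition of an azomethine ylide to an alkyne.

Both reactions have the same partner on the left-hand side, the azomethine ylide `[CH2:3]=[NH+:1][CH2-:8]`, with C3 doubly bonded to the positively charged N1 and the negatively charged C8 singly bonded to N1. Beside it stands an alkyne, with C5 triple-bonded to C9. In the 4-methoxyphenyl member this alkyne is `COc1ccc([C:5]#[CH:9])cc1`, in the dimethoxyboryl member `COB(OC)[C:5]#[CH:9]`. On the right-hand side each member has one neutral molecule, `COc1ccc([C:5]2=[CH:9][CH2:3][NH:1][CH2:8]2)cc1` for the 4-methoxyphenyl member and `COB(OC)[C:5]1=[CH:9][CH2:3][NH:1][CH2:8]1` for the dimethoxyboryl member, with a ring of five atoms: N1, C3, C9, C5 and C8. Two bonds are new, C3-C9 and C8-C5. C3-N1 drops to a single bond, and C9-C5 drops to a double bond. No pair of atoms joined on the left-hand side stands unjoined on the right-hand side. The changed group sits on C5 on both sides, so it stands directly on an atom whose bonds change. In the 4-methoxyphenyl member a benzene ring is attached to C5 through a ring carbon, with the methoxy group opposite that link. In the dimethoxyboryl member a boron atom is attached to C5, and that boron carries two methoxy groups.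

What is compared throughout is the electronic reaction energy in the gas phase; a difference of 1.0 kcal/mol or less is too close to call; above that, the lower reaction energy is the more negative or less positive one; a reaction energy is, for both members, the difference between the separate, relaxed molecules of the two sides, left-hand side subtracted from right-hand side; the same structures, those optimised at B3LYP-D3(BJ)/def2-SVP, are used at both levels.

Taken at B3LYP-D3(BJ)/def2-SVP, the reaction energy is -82.8 kcal/mol in the 4-methoxyphenyl member's case and -77.7 kcal/mol in the dimethoxyboryl member's; the two differ by 5.1 kcal/mol, with the 4-methoxyphenyl member the lower.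

The 4-methoxyphenyl member's reaction energy at B3LYP-D3(BJ)/def2-TZVP amounts to -77.1 kcal/mol, the dimethoxyboryl member's to -72.2 kcal/mol, so that the 4-methoxyphenyl member lies 4.9 kcal/mol lower.

The difference, the dimethoxyboryl member's reaction energy less the 4-methoxyphenyl member's, is itself a reaction energy: that of a formal exchange, the dimethoxyboryl member's reaction run forwards and the 4-methoxyphenyl member's run backwards.

The shifts from B3LYP-D3(BJ)/def2-SVP to B3LYP-D3(BJ)/def2-TZVP are +5.7 kcal/mol (the 4-methoxyphenyl member) and +5.5 kcal/mol (the dimethoxyboryl member); the difference reads +5.1 kcal/mol at B3LYP-D3(BJ)/def2-SVP and +4.9 kcal/mol at B3LYP-D3(BJ)/def2-TZVP and so changes by 0.2 kcal/mol.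

In this class, where 545 pairs of 374 reactions are counted, this change of level shifts a reaction energy by 7.3 kcal/mol and the difference within a pair by 0.5 kcal/mol, median sizes; in eight pairs out of ten the difference changes by at most 0.9 kcal/mol; of 468 pairs with a lower member at B3LYP-D3(BJ)/def2-SVP, that member is still the lower at B3LYP-D3(BJ)/def2-TZVP in 448, the other one in none, and the call is too close in 20; this pair is part of that count.

For a pair of the class that was not counted, the difference at B3LYP-D3(BJ)/def2-SVP serves as the estimate at B3LYP-D3(BJ)/def2-TZVP, to within 0.9 kcal/mol eight times out of ten; the ranking is kept in 448 of 468 ranked pairs; one reaction energy alone shifts by 7.3 kcal/mol in the median, at least double the 0.5 kcal/mol of a difference; the accuracy of either level is not what these counts test.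

This pair's own difference changes by 0.2 kcal/mol between the two settings, within the rule's 0.9 kcal/mol; the ranking is the same both times: the 4-methoxyphenyl member lies lower at B3LYP-D3(BJ)/def2-SVP and at B3LYP-D3(BJ)/def2-TZVP.

How often such an estimate holds was counted on some computed cases of the class; for further cases it may hold less often.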